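Start with what sits at the reacting atoms in `O=C(C(F)(F)F)[C:4](/[CH:5]=[CH:2]\[CH:7]=[CH2:3])=[C:1]=[O:8]>>O=C(C(F)(F)F)[C:4]1=[CH:5][CH:2]=[CH:7][CH2:3][C:1]1=[O:8]`: you find a trifluoroacetyl group on C4, right beside the ketene carbon C1, and a methylene end at C3. The step drawn here, read from left to right, is a six-electron ring closure of a dienylketene to a cyclohexa-2,4-dienone. What is the molecule on the left? An open chain: C1 carries O8 and C4, each by a double bond, and C4 also holds C5, the start of the diene. Across the C5-C2 double bond, C4 and C7 stand cis as drawn, and C7 is doubly bonded to C3. What stands on the right? A six-membered ring ketone. Its carbonyl carbon is C1, now bonded to the ring methylene C3 and to C4, and C4 stands between the ring carbonyl and the trifluoroacetyl carbonyl. Which bond is new? C1-C3 forms and closes the ring. Which bonds are gone? None is lost outright, and the rest is a change of bond order as drawn. C1-C4 drops to a single bond. C5-C2 drops to a single bond. C7-C3 drops to a single bond. C4-C5 rises to a double bond. C2-C7 rises to a double bond. All energies are electronic energies in the gas phase; both levels are run on one set of geometries, from B3LYP-D3(BJ)/def2-SVP; by reaction energy is meant the difference between the reactant and the product, each at its lowest located minimum. This step's reaction energy is -19.5 kcal/mol at M06-2X/def2-TZVP and -21.8 kcal/mol at ωB97M-V/def2-TZVP; that is a shift of -2.3 kcal/mol. Within the class, over 127 counted steps, the shift has a median of -2.3 kcal/mol, eight of ten from -3.1 kcal/mol to -1.8 kcal/mol; among those counted, this step lies inside that span. For a further step of this class, take 2.3 kcal/mol off the value at M06-2X/def2-TZVP, and the result estimates that step's reaction energy at ωB97M-V/def2-TZVP, with a margin of 0.8 kcal/mol (how far that span reaches from its median); what the margin covers is the shift's spread among the counted steps, not the error of either level. On this step -19.5 kcal/mol less 2.3 kcal/mol gives -21.8 kcal/mol, which is the value computed at ωB97M-V/def2-TZVP to the tenth.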